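In `CN[C:3](O)([C:5]#N)[C-:7]=[NH2+:8]>>CN/[C:3](O)=[C:7](\[C:5]#N)[NH2:8]` the bond to be made is C7-C5 and the bond to be broken is C3-C5. The steps classed with this one are steps that start from one molecule, taken from a public data set and computed anew; they share one pattern of bonds with it: a carbon-carbon bond forms, a carbon-carbon bond breaks, a carbon-carbon single bond becomes a double bond and a carbon-nitrogen double bond becomes a single bond. The sorting looks at the changing bonds and at which of them share an atom, at nothing beyond in the molecule; the members hold up to 10 non-hydrogen atoms. The reactant is an open-chain molecule, neutral overall, with two formal charges of opposite sign: a negative one on C7 and a positive one on N8. C3 is a saturated carbon with four substituents: a methylamino group attached through its nitrogen, a hydroxyl group, a cyano group attached through C5, and C7. C7 has two neighbours, C3 and N8, and bears no hydrogen. N8 carries two hydrogens and is joined to C7 by a double bond. C5 is the cyano carbon, triple-bonded to an unlabelled nitrogen. The cyano group changes its point of attachment between neighbouring atoms, with C5 exchanging C3 for C7 as its single-bond partner. In the same step C7-N8 drops to a single bond, and C3-C7 rises to a double bond. The product carries no formal charge; C3 now bears the methylamino and hydroxyl groups, and C7 bears the cyano group and the amino group of N8. Both barriers are electronic energies in the gas phase, counted from the minimum at the reactant end of the path, on geometries from B3LYP-D3(BJ)/def2-SVP. The barrier of this step: 19.5 kcal/mol at B3LYP-D3(BJ)/def2-SVP; 23.4 kcal/mol at ωB97M-V/def2-TZVP; the move, +3.9 kcal/mol. Among the 137 steps of its class computed alike the median move is +3.5 kcal/mol; between +1.8 kcal/mol and +5.4 kcal/mol lie eight of ten: this step lies inside that span. What carries over to a next step computed alike is the barrier at B3LYP-D3(BJ)/def2-SVP plus the class's median, with an allowance of 1.9 kcal/mol, as an estimate of the barrier at ωB97M-V/def2-TZVP: eight of ten or more of the counted steps lay inside. With nothing added this step's barriers at B3LYP-D3(BJ)/def2-SVP and at ωB97M-V/def2-TZVP lie 3.9 kcal/mol apart; the sum with the median, 23.0 kcal/mol, is 0.4 kcal/mol off, within the allowance. The 137 steps counted include this step.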